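The bonds to settle in `CC[C:5](=[O:9])[SiH2:3]C>>CC[C:5][O:9][SiH2:3]C` are Si3-O9, which forms, and Si3-C5, which breaks. Reading the drawing from left to right, C5-O9 drops to a single bond. The silicon keeps its methyl group and its two hydrogens on the way across to oxygen. C5 keeps its ethyl group and ends up, as drawn, with two bonds, one to that ethyl group and one to O9. As drawn, from left to right, this step is a 1,2-shift of silicon from carbon to oxygen in an acylsilane.

As someone who makes molecules, I have two plain questions about this shift. How high is the barrier? And how far apart do the numbers from different levels of theory sit?

The saddle point and the minima on both sides were optimised once, at B3LYP-D3(BJ)/def2-SVP, and every other level here is a single point on those geometries. For the energies, the level is B3LYP-D3(BJ)/def2-SVP in the gas phase, the energies are given in electronic energy and a barrier is counted from the minimum at the reactant end of the path, unless something else is named. The calculation gives a 37.0 kcal/mol barrier above the minimum at the reactant end of the path, in electronic energy at B3LYP-D3(BJ)/def2-SVP in the gas phase. Two other levels share the basis set of that optimisation. One of them yields a 36.3 kcal/mol barrier above the minimum at the reactant end of the path, in electronic energy at B3LYP/def2-SVP//B3LYP-D3(BJ)/def2-SVP in the gas phase. The second yields a 36.6 kcal/mol barrier above the minimum at the reactant end of the path, in electronic energy at PBE0-D3(BJ)/def2-SVP//B3LYP-D3(BJ)/def2-SVP in the gas phase. Another pair of levels shares a different basis set. The first of this pair returns a 34.5 kcal/mol barrier above the minimum at the reactant end of the path, in electronic energy at B3LYP/6-31G(d)//B3LYP-D3(BJ)/def2-SVP in the gas phase. Its partner returns a 32.6 kcal/mol barrier above the minimum at the reactant end of the path, in electronic energy at M06-2X/6-31G(d)//B3LYP-D3(BJ)/def2-SVP in the gas phase. The remaining level has a basis set of its own, and with it the computed answer is a 29.9 kcal/mol barrier above the minimum at the reactant end of the path, in electronic energy at ωB97M-V/def2-TZVP//B3LYP-D3(BJ)/def2-SVP in the gas phase.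

Now the other end of the path, the structure with the new silicon-oxygen bond in place. What does each level say about it, taken in the same order? The level of the geometry has a reaction energy that comes to 33.5 kcal/mol between the minima at the two ends of the path, in electronic energy at B3LYP-D3(BJ)/def2-SVP in the gas phase. Next stands a reaction energy that comes to 32.6 kcal/mol between the minima at the two ends of the path, in electronic energy at B3LYP/def2-SVP//B3LYP-D3(BJ)/def2-SVP in the gas phase. The level after that has a reaction energy that comes to 35.6 kcal/mol between the minima at the two ends of the path, in electronic energy at PBE0-D3(BJ)/def2-SVP//B3LYP-D3(BJ)/def2-SVP in the gas phase. On the second basis set there is a reaction energy that comes to 32.2 kcal/mol between the minima at the two ends of the path, in electronic energy at B3LYP/6-31G(d)//B3LYP-D3(BJ)/def2-SVP in the gas phase. Its partner has a reaction energy that comes to 30.2 kcal/mol between the minima at the two ends of the path, in electronic energy at M06-2X/6-31G(d)//B3LYP-D3(BJ)/def2-SVP in the gas phase. The remaining level closes with a reaction energy that comes to 27.1 kcal/mol between the minima at the two ends of the path, in electronic energy at ωB97M-V/def2-TZVP//B3LYP-D3(BJ)/def2-SVP in the gas phase.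

Back to the barrier, with each level now set beside the one that produced the geometries. Start with the two levels on the basis set of the optimisation. Set against B3LYP-D3(BJ)/def2-SVP, B3LYP/def2-SVP//B3LYP-D3(BJ)/def2-SVP moves the barrier, counted from the minimum at the reactant end of the path, by 0.7 kcal/mol: the two values count as about the same; both barriers are in electronic energy in the gas phase. For the second of them, set against B3LYP-D3(BJ)/def2-SVP, PBE0-D3(BJ)/def2-SVP//B3LYP-D3(BJ)/def2-SVP moves the barrier, counted from the minimum at the reactant end of the path, by 0.4 kcal/mol: the two values count as about the same; both barriers are in electronic energy in the gas phase. The pair on the other basis set comes next. Set against B3LYP-D3(BJ)/def2-SVP, B3LYP/6-31G(d)//B3LYP-D3(BJ)/def2-SVP lowers the barrier, counted from the minimum at the reactant end of the path, by 2.5 kcal/mol (this shift includes the effect of dropping the dispersion correction); both barriers are in electronic energy in the gas phase. With its partner, set against B3LYP-D3(BJ)/def2-SVP, M06-2X/6-31G(d)//B3LYP-D3(BJ)/def2-SVP lowers the barrier, counted from the minimum at the reactant end of the path, by 4.4 kcal/mol; both barriers are in electronic energy in the gas phase. And for the level with a basis set of its own, set against B3LYP-D3(BJ)/def2-SVP, ωB97M-V/def2-TZVP//B3LYP-D3(BJ)/def2-SVP lowers the barrier, counted from the minimum at the reactant end of the path, by 7.1 kcal/mol; both barriers are in electronic energy in the gas phase.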